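`C[C:9]([CH:5]=[CH2:7])=[CH2:3].C[C:8](c1ccccc1)=[S:2]>>C[C:9]1=[CH:5][CH2:7][C@@:8](C)(c2ccccc2)[S:2][CH2:3]1`

`N#C[C:9]([CH:5]=[CH2:7])=[CH2:3].C[C:8](c1ccccc1)=[S:2]>>C[C@@:8]1(c2ccccc2)[CH2:7][CH:5]=[C:9](C#N)[CH2:3][S:2]1`

The two reactions drawn here belong to one class: read from left to right, each is a hetero-Diels-Alder reaction of a diene with a thiocarbonyl compound.

The single change between the two structures is the group on C9: the methyl member carries a methyl group there, the cyano member a cyano group. Everything else is shared. Each diene is a chain of four carbons, C3, C9, C5 and C7, with double bonds drawn at C9-C3 and C7-C5; C3 and C7 are its two methylene ends, and C5 carries one hydrogen. The second molecule is identical in both reactions: a thiocarbonyl compound in which C8 holds a methyl group and a phenyl ring and is doubly bonded to S2. In each reaction two bonds form, C7-C8 and C3-S2, joining carbon to carbon at one end of the diene and carbon to sulfur at the other. No bond is drawn as breaking outright. C8-S2 drops to a single bond, C9-C3 drops to a single bond and C7-C5 drops to a single bond, while C5-C9 rises to a double bond. The varied group stands on C9, an atom that enters neither new bond; C9 is directly attached to C3, the carbon that bonds to S2. Each product is a six-membered ring of S2, C3, C9, C5, C7 and C8, with one sulfur atom and one ring double bond, C5-C9. In that ring, C8 bears the methyl group and the phenyl ring, and C9 bears the varied group.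

Both media use one set of geometries, optimised in the gas phase; the kind of energy and the level stay the same throughout: electronic energy, at B3LYP-D3(BJ)/def2-SVP; a barrier means, for both members, the height above the separated molecules; a gap is called only where it is larger than 1.0 kcal/mol. In the gas phase one finds a barrier of 7.7 kcal/mol for the methyl member and of 5.1 kcal/mol for the cyano member, a gap of 2.6 kcal/mol with the cyano member as the lower. In a conductor-like polarizable continuum model of toluene, the methyl member has a barrier of 8.1 kcal/mol and the cyano member one of 5.4 kcal/mol; between the two lies a gap of 2.7 kcal/mol, the cyano member being the lower. The barriers move by +0.4 kcal/mol for the methyl member and by +0.3 kcal/mol for the cyano member between the gas phase and the conductor-like model of toluene; the cyano member's barrier less the methyl member's makes a gap of -2.6 kcal/mol before the change and of -2.7 kcal/mol after, a move of 0.1 kcal/mol. For the 80 pairs counted in this class, which 107 reactions make up, by size, the median move is 0.4 kcal/mol for a barrier and 0.2 kcal/mol for a gap, and eight gaps of ten move by 0.4 kcal/mol or less; of the 57 pairs with a called gap in the gas phase the order is the same in the conductor-like model of toluene for 57, the other way round for none and too close to call for none; the class's count takes in this pair too. Should a further pair of this class come up, the gap in the conductor-like model of toluene is usually found within 0.4 kcal/mol of the gap in the gas phase; the barriers themselves move at least twice as far: 0.4 kcal/mol in the median against 0.2 kcal/mol; these numbers are on the change of medium alone, not on how true the continuum model is. This pair's gap moves by 0.1 kcal/mol, within the allowance of 0.4 kcal/mol; and the order stands: the lower barrier is the cyano member's in the gas phase and in the conductor-like model of toluene.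

How often such an estimate holds was counted on some computed cases of the class; for further cases it may hold less often.

Outside that comparison, on the same geometries, the more reliable ωB97M-V/def2-TZVP gives gas-phase barriers of 14.0 kcal/mol for the methyl member and 13.2 kcal/mol for the cyano member. By those values the two barriers are too close to rank. In toluene, by the same solvent shifts as above, they become 14.4 kcal/mol for the methyl member and 13.5 kcal/mol for the cyano member, so there the two barriers are too close to rank.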